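`[CH:8]#[N+:7][O-:9].C[C:2](C)=[S:4]`

What does exchanging the hydrogen on C8 for a chloro group do to a ring closure between two small molecules?

The hydrogen member is drawn as `[CH:8]#[N+:7][O-:9].C[C:2](C)=[S:4]>>C[C:2]1(C)[O:9][N:7]=[CH:8][S:4]1`. The chloro member starts from `Cl[C:8]#[N+:7][O-:9]` and the same partner, `C[C:2](C)=[S:4]`, and ends at `C[C:2]1(C)[O:9][N:7]=[C:8](Cl)[S:4]1`. Both members share one reading of the structures. The chain C8, N7, O9 carries a formal positive charge on N7 and a formal negative charge on O9, and its two ends meet the two atoms of the S4-C2 double bond. C8 joins S4 and O9 joins C2, giving a ring of five atoms: C2, O9, N7, C8 and S4. Two bonds form, C8-S4 and O9-C2. Meanwhile C8-N7 drops to a double bond and S4-C2 drops to a single bond. C2 keeps its two methyl groups throughout, and C8 keeps whichever group it started with.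

The one change therefore stands directly on a reacting atom: C8 gains a bond to S4, and the group that varies is attached to that same carbon. Four questions are open. How high is the barrier in each member? How far have the new bonds come at the saddle point? What charge does C8 carry there? And where does the step end?

Throughout, energies are given in electronic energy at ωB97M-V/def2-TZVP//B3LYP-D3(BJ)/def2-SVP in the gas phase, unless something else is named, and a barrier is counted from the separated molecules. In the calculation, from the hydrogen member to the chloro member the barrier in electronic energy above the separated molecules at ωB97M-V/def2-TZVP//B3LYP-D3(BJ)/def2-SVP in the gas phase goes down by 4.2 kcal/mol, from 6.2 kcal/mol to 2.0 kcal/mol.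

Now to the saddle point of each member, where charges are IAO charges and bond orders are Wiberg bond orders in the IAO basis, at B3LYP-D3(BJ)/def2-SVP. The bonds to ask about are the two new ones, beginning with the pair that includes C8-S4, the bond at the carbon that was altered. The calculation finds that the two forming bonds have made 23% of their change in bond order on average at the transition state of the hydrogen member, while the two forming bonds have made 18% of their change in bond order on average at the transition state of the chloro member. As for the place of the saddle point along the path, the transition state is early in both members.

Next comes the atom that carries the group, C8 itself. At this atom, the charge on C8 at the transition state of the hydrogen member, -0.13 e, is more negative than that at the transition state of the chloro member, -0.05 e. Turning to the other reacting atoms and to the balance between the two new bonds, the two members are about the same in the charge on O9, the charge on S4, the charge on C2 and the synchronicity, all at the transition state.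

The remaining question concerns the closed ring and the separated molecules it came from. For the finished step, the reaction energy in electronic energy between the separate, relaxed molecules of the two sides at ωB97M-V/def2-TZVP//B3LYP-D3(BJ)/def2-SVP in the gas phase for the chloro member, -57.1 kcal/mol, is lower than that for the hydrogen member, -47.3 kcal/mol.

One further view of the barrier is open, at the level used for the geometries. There, in the calculation, the barrier in electronic energy above the separated molecules at B3LYP-D3(BJ)/def2-SVP in the gas phase for the chloro member, -2.1 kcal/mol, is lower than that for the hydrogen member, 2.2 kcal/mol.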